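The forecaster pictured a transfer of two groups around a ring, with a hydroxyl group and a hydrogen handed over in one go. What do the drawn structures themselves say? To name the molecules, partner A is `C[CH:4]([NH2:8])[OH:9]`, which bears C4, H8, N8 and O9, and partner B is `[CH2:2]=[CH:6]O`, which bears C2 and C6. C2-H8 forms and C6-O9 forms, while H8-N8 breaks and O9-C4 breaks. The reacting atoms make a ring of six at the transition state, and the products are `[H]/N=C\C` and `CC(O)O`.

How would the energy balance look? The forecaster reasoned that the bonds given up and the bonds gained should roughly cancel. With no driving force to speak of, it expected a transition state midway along the coordinates. How high a climb? The forecaster thought that moving a hydrogen from nitrogen to C2 should be hard, mistaking this electron-rich carbon of an enol for a plain alkene carbon. It reasoned that pulling oxygen off a saturated carbon with no acid to help would be costly. The forecaster judged the ring of six to be a help, yet it still expected a demanding climb. On geometry, the forecaster expected the moving hydrogen to lie somewhat nearer to carbon than to nitrogen. It expected the breaking bond from carbon to oxygen to be stretched beyond a single bond but not yet severed.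

What has to be known to test this? The geometry of the saddle point comes up for inspection now. H8 starts on nitrogen, the optimised reactant showing an H8-N8 distance of 1.02 Å at the reactant end of the path. At the saddle point the hydrogen sits between its two neighbours, with an H8-N8 distance of 1.28 Å at the transition state and a C2-H8 distance of 1.42 Å. The guess that the hydrogen would lie nearer to carbon than to nitrogen does not hold. The forecast of 1.45 Å for C2-H8 was 0.03 Å too long, which counts as a hit.

Where is the hydroxyl oxygen? The calculation starts it from an O9-C4 distance of 1.46 Å at the reactant end of the path. The saddle point has an O9-C4 distance of 2.00 Å at the transition state and a C6-O9 distance of 1.94 Å. For this stretched bond, the forecast of 1.95 Å for O9-C4 was 0.05 Å too short, which counts as a hit.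

Lengths alone do not tell how far a bond has changed, and a second yardstick is needed: by bond order is meant the Wiberg bond order in the IAO basis, by charge the IAO charge, at B3LYP-D3(BJ)/def2-SVP. For the two forming bonds, C2-H8 has covered 44% of the way to its product bond order at the transition state, and C6-O9 has covered 43% of the way to its product bond order. For the two breaking bonds, H8-N8 has covered 48% of the way to its product bond order, and O9-C4 has covered 61% of the way to its product bond order. In the computed structure, on average the four forming and breaking bonds stand at 49% of their change in bond order. On the place of the saddle point along the path, the blind forecast that the transition state would be central holds: the transition state is central.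

What remains is the energy, and a convention must be fixed: unless something else is named, an energy here is an electronic energy at ωB97M-V/def2-TZVP on geometries from B3LYP-D3(BJ)/def2-SVP in the gas phase, and a barrier is counted from the complex of the two partners. Between its two ends the path has a reaction energy in electronic energy between the minima at the two ends of the path at ωB97M-V/def2-TZVP//B3LYP-D3(BJ)/def2-SVP in the gas phase that comes to -1.7 kcal/mol. How high is the climb? The calculation gives a barrier of 64.7 kcal/mol in electronic energy above the complex of the two partners at ωB97M-V/def2-TZVP//B3LYP-D3(BJ)/def2-SVP in the gas phase. The blind forecast of 35.0 kcal/mol for the barrier in electronic energy above the complex of the two partners at ωB97M-V/def2-TZVP//B3LYP-D3(BJ)/def2-SVP in the gas phase was 29.7 kcal/mol too low.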